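Start from the drawing: `c1ccc([C:2]#[N+:1][S-:5])cc1.Fc1c(F)c(F)c([CH:3]=[CH2:9])c(F)c1F>>Fc1c(F)c(F)c([C@@H:3]2[C:2](c3ccccc3)=[N:1][S:5][CH2:9]2)c(F)c1F`. On the left, C2 carries a phenyl ring and is bonded to N1, and N1 carries S5, with a formal plus charge on N1 and a formal minus charge on S5. In the alkene, C3 carries a pentafluorophenyl ring and C9 is the bare methylene end. Two bonds have to form, C2-C3 and S5-C9, and the five atoms C2, N1, S5, C9 and C3 end up in a ring. C3-C9 drops to a single bond. C2-N1 is drawn triple on the left and double on the right. In the product the phenyl ring stays on C2 and the pentafluorophenyl ring stays on C3.

As drawn, from left to right, this step is a 1,3-dipolar cycloaddition of a nitrile sulfide to an alkene.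

The saddle point and the minima on both sides were optimised at B3LYP-D3(BJ)/def2-SVP. Two other levels are single points on those geometries: B3LYP/6-31G(d) and M06-2X/6-311+G(d,p). How high is the barrier at each level? How far does the number differ from one level to the next? And what happens to the count with a different zero?

Convention for these notes: unless something else is named, an energy here is an electronic energy at B3LYP-D3(BJ)/def2-SVP in the gas phase and a barrier is counted from the separated molecules.

Shifts come before the barriers themselves. From B3LYP-D3(BJ)/def2-SVP to B3LYP/6-31G(d)//B3LYP-D3(BJ)/def2-SVP the barrier, counted from the separated molecules, rises by 16.4 kcal/mol; both barriers are in electronic energy in the gas phase. For the other single-point level, from B3LYP-D3(BJ)/def2-SVP to M06-2X/6-311+G(d,p)//B3LYP-D3(BJ)/def2-SVP the barrier, counted from the separated molecules, rises by 3.6 kcal/mol; both barriers are in electronic energy in the gas phase.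

Now the barriers, with the geometry's own level in front and the other two in the order above. One set of structures, the saddle point and the minima on both sides as optimised at B3LYP-D3(BJ)/def2-SVP, gives a barrier in electronic energy above the separated molecules in the gas phase of 1.0 kcal/mol at B3LYP-D3(BJ)/def2-SVP, 17.4 kcal/mol at B3LYP/6-31G(d) and 4.6 kcal/mol at M06-2X/6-311+G(d,p).

There is a second zero to note for this saddle point, the complex of the two partners. Counted from there, the calculation has a 13.9 kcal/mol barrier at B3LYP-D3(BJ)/def2-SVP in the gas phase, in electronic energy, above the complex of the two partners. Counted from the complex of the two partners the barrier in electronic energy at B3LYP-D3(BJ)/def2-SVP in the gas phase is 12.9 kcal/mol higher than counted from the separated molecules. Keep basis-set superposition in mind: with a double-zeta basis, partners that sit close use each other's basis functions, so the complex and the saddle point both come out a few kcal/mol too low relative to the separated molecules.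

Now the two ends of the step, the ring product against the starting molecules. The step comes out with a reaction energy of -41.9 kcal/mol at B3LYP-D3(BJ)/def2-SVP in the gas phase, in electronic energy, between the separate, relaxed molecules of the two sides. Next to it stands a reaction energy of -31.6 kcal/mol at B3LYP/6-31G(d)//B3LYP-D3(BJ)/def2-SVP in the gas phase, in electronic energy, between the separate, relaxed molecules of the two sides. Then comes a reaction energy of -45.1 kcal/mol at M06-2X/6-311+G(d,p)//B3LYP-D3(BJ)/def2-SVP in the gas phase, in electronic energy, between the separate, relaxed molecules of the two sides.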